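`C=C/[CH:7]=[CH:5]\[CH:8]=[CH:4]/[CH2:3]CO>>C=C[CH2:7]/[CH:5]=[CH:8]\[CH:4]=[CH:3]\CO`

`C=C/[CH:7]=[CH:5]\[CH:8]=[CH:4]/[CH2:3]c1ccc(F)cc1>>C=C[CH2:7]/[CH:5]=[CH:8]\[CH:4]=[CH:3]\c1ccc(F)cc1`

Read from left to right, both reactions drawn here are of one class: each is a [1,5]-sigmatropic hydrogen shift.

One group separates the two structures: the hydroxymethyl member carries a hydroxymethyl group on C3, and the 4-fluorophenyl member carries a 4-fluorophenyl ring on that same carbon. The rest of the two molecules is identical. Each reactant is an open chain with three carbon-carbon double bonds in an unbroken alternating run: a vinyl end, then the double bonds C5-C7 and C4-C8. C3 is a saturated carbon attached to the end of that run, and H3 is one of its hydrogens. In both reactions the bond H3-C3 breaks and the bond H3-C7 forms. Along the chain, C3-C4 rises to a double bond, C4-C8 drops to a single bond, C8-C5 rises to a double bond and C5-C7 drops to a single bond. The changed group sits directly on C3, the carbon whose bond to H3 breaks, and none of its own bonds forms or breaks. Each product keeps its group on C3, now a double-bond carbon. C7 is a saturated carbon with two hydrogens, standing between the vinyl end and a run of two double bonds, C8-C5 and C3-C4.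

Electronic energy and the gas phase apply to every barrier here; either member's barrier starts from the reactant at its lowest located minimum; no structure is optimised anew for either level: the geometries are those of B3LYP-D3(BJ)/def2-SVP; which barrier is the lower is said only for gaps over 1.0 kcal/mol.

At M06-2X/def2-TZVP the barrier is 45.8 kcal/mol for the hydroxymethyl member and 39.2 kcal/mol for the 4-fluorophenyl member, a gap of 6.6 kcal/mol with the 4-fluorophenyl member as the lower.

For the hydroxymethyl member the barrier at ωB97M-V/def2-TZVP is 44.8 kcal/mol, for the 4-fluorophenyl member it is 39.0 kcal/mol: the two lie 5.8 kcal/mol apart, and the 4-fluorophenyl member has the lower barrier.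

The change from M06-2X/def2-TZVP to ωB97M-V/def2-TZVP moves the hydroxymethyl member's barrier by -1.0 kcal/mol and the 4-fluorophenyl member's by -0.2 kcal/mol: the gap (the 4-fluorophenyl member's barrier less the hydroxymethyl member's) goes from -6.6 kcal/mol to -5.8 kcal/mol and so moves by 0.8 kcal/mol.

Across 146 counted pairs of 105 reactions in this class, 0.2 kcal/mol is the median size of a barrier's move and 0.1 kcal/mol that of a gap's; eight of ten gaps move by 0.4 kcal/mol or less; of the 58 pairs whose gap is called at M06-2X/def2-TZVP, the order at ωB97M-V/def2-TZVP is the same in 53, the reverse in none and too close to call in 5; this pair is among those counted.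

If a further pair of this class is in question, the gap at ωB97M-V/def2-TZVP is estimated as the gap at M06-2X/def2-TZVP, plus or minus 0.4 kcal/mol in eight cases of ten; the barriers themselves move at least twice as far: 0.2 kcal/mol in the median against 0.1 kcal/mol; the 0.4 kcal/mol comes from the spread of the gaps' moves and says nothing of the error of either level.

For this pair the gap's move is 0.8 kcal/mol: beyond the 0.4 kcal/mol that covers eight cases of ten; the pair's order holds: the 4-fluorophenyl member has the lower barrier at M06-2X/def2-TZVP and at ωB97M-V/def2-TZVP.

How often such an estimate holds was counted on some computed cases of the class; for further cases it may hold less often.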